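`C[CH:1](OC(O)[C:4](O)=[O:8])[OH:3]`

On C1 of the reactant in `C[CH:1](OC(O)[C:4](O)=[O:8])[OH:3]>>C[C:1](OC(O)[CH:4](O)[OH:8])=[O:3]` sit a methyl group, the hydrogen H1, the hydroxyl oxygen O3 with its hydrogen H3, and an ether oxygen; C4 is the carbon of a carboxylic acid group, with the doubly bonded O8 and a hydroxyl group, and its neighbour is a carbon that bears a hydroxyl group and that same ether oxygen. In this step a carbon-hydrogen bond forms, a hydrogen-oxygen bond forms, a carbon-hydrogen bond breaks, a hydrogen-oxygen bond breaks, a carbon-oxygen single bond becomes a double bond and a carbon-oxygen double bond becomes a single bond; the steps of its class, steps that start from one molecule, taken from two public data sets and computed anew, all share this pattern of bonds between the same elements. The sorting looks at the changing bonds and at which of them share an atom, at nothing beyond in the molecule; the members hold up to 10 non-hydrogen atoms.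

The reactant `C[CH:1]([OH:3])OC(O)[C:4](=[O:8])O` is one open-chain molecule, a hemiacetal at C1 and a carboxylic acid at C4. The two reacting carbons are three bonds apart, with the ether oxygen and the hydroxyl-bearing carbon between them. Hydrogen H1 starts on C1 and ends on C4: C1-H1 breaks and C4-H1 forms. Hydrogen H3 starts on O3 and ends on O8: O3-H3 breaks and O8-H3 forms. H1 is bonded to carbon on both sides of the arrow, and H3 to oxygen on both sides. C1-O3 rises to a double bond, and C4-O8 drops to a single bond. At the saddle point C1, H1, C4, O8, H3 and O3 form a ring of six atoms. The product `C[C:1](=[O:3])OC(O)[CH:4](O)[OH:8]` is an acetate ester: C1 is a carbonyl carbon bearing O3, and C4 now bears the former H1 and two hydroxyl groups.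

In this class one molecule passes through the saddle point; level, geometries and harmonic frequencies: B3LYP-D3(BJ)/def2-SVP; an ideal gas, 298.15 K, 1 atm; barriers count from the minimum at the reactant end of the path. Zero-point energy, thermal enthalpy and entropy all change on the way up; the first two changes, and minus the temperature times the third, make the electronic barrier a free energy of activation. A correction of -4.1 kcal/mol leads from this step's barrier of 43.4 kcal/mol in electronic energy to 39.3 kcal/mol in free energy. 76 steps counted for the class: a median correction of -3.2 kcal/mol, four in five between -4.3 kcal/mol and -2.5 kcal/mol; this step's correction lies inside that range. With 3.2 kcal/mol taken off, the electronic barrier met the barrier in free energy within 1.1 kcal/mol in at least four of five counted steps; the same serves for a further step of the class. For this step the median correction gives 40.2 kcal/mol, the computed barrier 39.3 kcal/mol: a gap of 0.9 kcal/mol, inside the margin.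

How often such an estimate holds was counted on some computed cases of the class; for further cases it may hold less often.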